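`CC(C)/[CH:7]=[S+:9]/[O-:4].C/[CH:1]=[CH:5]\C=O`

The question is how the bonds change along this step, where its transition state lies and how high its barrier stands.

The ring in which the bonds change has five atoms, C7, S9, O4, C1 and C5, and it belongs to the reaction `CC(C)/[CH:7]=[S+:9]/[O-:4].C/[CH:1]=[CH:5]\C=O>>CC(C)[C@H:7]1[S:9][O:4][C@@H:1](C)[C@H:5]1C=O`. The transition state has the shape endo, with the aldehyde's carbonyl group s-trans to the reacting C1-C5 double bond. As drawn, from left to right, this step is a 1,3-dipolar cycloaddition of a sulfine (a thiocarbonyl oxide) to an alkene.

In the sulfine, C7 carries an isopropyl group and a hydrogen and is doubly bonded to S9. S9 bears the formal positive charge and is singly bonded to O4, which bears the formal negative charge. In the alkene, C1 carries a methyl group, C5 carries the aldehyde group, and C1 and C5 are joined by a double bond.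

Reading across to the product, two bonds form: C7-C5 and O4-C1. C7-S9 drops to a single bond, and C5-C1 drops to a single bond. The formal charges on S9 and O4 are gone in the product. Its ring holds C7 with the isopropyl group, C5 with the aldehyde group and C1 with the methyl group, and S9 and O4 stand between C7 and C1. As drawn, C7, C1 and C5 are all stereocentres.

Several things are open. Does the path pass one barrier or more? Where does the transition state lie, and how high is it? How far have C7-C5 and O4-C1 come at the points worth looking at? And what energy separates the two ends of the path?

Energies are given in electronic energy at B3LYP-D3(BJ)/def2-SVP in the gas phase, unless something else is named, and a barrier is counted from the complex of the two partners. By bond order is meant the Wiberg bond order in the IAO basis.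

Take the number of barriers. The path has a single stage.

The transition state is the place to look next. The transition state lies at 48% of the stretch of the path in which the bonds change. The pairs to watch there are C7 with C5 and O4 with C1: at 48% of the stretch of the path in which the bonds change the electronic energy at B3LYP-D3(BJ)/def2-SVP in the gas phase is 13.1 kcal/mol above the complex of the two partners, with C7-C5 at 2.36 Å (bond order 0.31), O4-C1 at 1.96 Å (0.43).

How high is this climb? For the climb the calculation finds a barrier in electronic energy above the complex of the two partners at B3LYP-D3(BJ)/def2-SVP in the gas phase that comes to 13.1 kcal/mol. Beside it stands a barrier in electronic energy above the complex of the two partners at ωB97M-V/def2-TZVP//B3LYP-D3(BJ)/def2-SVP in the gas phase that comes to 20.7 kcal/mol.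

How does the transition state count by the progress of its bonds? Judged by how far the bond changes have come, the transition state is early.

Where along the stretch does each new bond reach the middle of its change? C7-C5 is half changed at 62% of the stretch of the path in which the bonds change. O4-C1 is half changed at 52% of that stretch.

The next place to look is beyond the saddle point, at the same two pairs of atoms: at 73% of the stretch of the path in which the bonds change the electronic energy at B3LYP-D3(BJ)/def2-SVP in the gas phase is 2.2 kcal/mol above the complex of the two partners, with C7-C5 at 2.09 Å (bond order 0.64), O4-C1 at 1.63 Å (0.79).

At 73% of that stretch the path is not yet at its end: the energy there lies 31.1 kcal/mol above the minimum at the product end of the path. The computed step shows a reaction energy in electronic energy between the minima at the two ends of the path at B3LYP-D3(BJ)/def2-SVP in the gas phase that comes to -28.9 kcal/mol. The def2-SVP basis is too small for the bonds of oxidised sulfur. On the same geometries the more reliable ωB97M-V/def2-TZVP gives this step a reaction energy of -25.3 kcal/mol.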